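Which bonds have to be made and which broken in `C/[CH:5]=[S+:4]/[O-:1].CC[C:3]#[C:6]C(=O)OC>>CC[C:3]1=[C:6](C(=O)OC)[O:1][S:4][C@H:5]1C`? Take the new ones: C5-C3 and O1-C6 form, and those two are the only bonds that appear. Is anything lost outright? As drawn, no: every atom stays bonded to each neighbour it starts with. What you see instead is a change of order. C5-S4 drops to a single bond, and C3-C6 drops to a double bond.

Now read the two starting structures. One of them is a chain of three atoms, C5, S4 and O1, with a formal positive charge on S4 and a formal negative charge on O1. C5 carries a methyl group and one hydrogen. The other is an alkyne. What do its two carbons look like? They differ: C3 bears an ethyl group and C6 bears a methyl ester. So which end of the chain goes to which carbon? In the drawn product, C5 is joined to C3, the carbon with the ethyl group, and O1 is joined to C6, the carbon with the ester group. Walk round the drawn product and you pass C3, C6, O1, S4 and C5, then return to C3: a ring of five atoms, with sulfur between oxygen and C5. What has happened to the formal charges? The product as drawn carries none. C5 is now a stereocentre, drawn with one configuration, and C3-C6 is the double bond of the ring. At the saddle point the reacting atoms form a ring of five atoms. How high is that saddle point?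

No structure was relaxed in a solvent: each number there rests on single points at the gas-phase geometries and is set against the gas phase; energies are electronic, at B3LYP-D3(BJ)/def2-SVP, the barrier counted from the complex of the two partners; 0.5 kcal/mol or less counts as about the same. For this cycloaddition the calculation gives a barrier of 20.0 kcal/mol in the gas phase. With the conductor-like model, acetonitrile lowers the barrier by 0.8 kcal/mol; toluene lowers it by 0.3 kcal/mol: the second counts as about the same as in the gas phase. With SMD, acetonitrile lowers the barrier by 0.9 kcal/mol; toluene lowers it by 0.2 kcal/mol: the second counts as about the same as in the gas phase. The conductor-like model and SMD lie within 0.5 kcal/mol of each other in the barrier, for each solvent. Charges are IAO charges. The labelled atoms are O1, S4 and C5 of the three-atom chain and C3 and C6 of the alkyne: at them C5-C3 and O1-C6 form, C5-S4 drops to a single bond, C3-C6 drops to a double bond, and S4-O1 is drawn single on both sides. The labelled atoms bear 0.41 e less charge, whatever its sign, at the transition state than at the reactant end of the path. Of every 100 steps computed alike whose labelled atoms bear over 0.10 e less charge, signs aside, at the transition state, acetonitrile in the conductor-like model lowers the barrier in 31, leaves it about the same in 35 and raises it in 34: this step is one of the 31 with the lower barrier; in SMD acetonitrile lowers this step's barrier.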